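`O[CH2:5][CH3:2].CC=[C:3]=[NH:4]`

The ring of six reacting atoms, C3, H5, C5, C2, H2 and N4, is where the bonds change in the reaction `O[CH2:5][CH3:2].CC=[C:3]=[NH:4]>>O[CH:5]=[CH2:2].C/C=[CH:3]/[NH2:4]`. Followed round, the ring runs from C3 to H5, C5, C2, H2 and N4, and back to C3. One partner, `[CH3:2][CH2:5]O`, supplies C5, which bears the oxygen and H5, and its neighbour C2, the methyl carbon that bears H2. The other partner, `CC=[C:3]=[NH:4]`, supplies C3, the middle carbon of a cumulated chain, doubly bonded to N4 and to the carbon that carries the methyl group. The atoms that give up hydrogen are neighbours, and the atoms that take it up are neighbours as well. H5 passes from C5 to C3, and H2 passes from C2 to N4. Two bonds form, C3-H5 and N4-H2, and two break, C5-H5 and C2-H2. C5-C2 rises to a double bond. C3-N4 drops to a single bond. N4 bears one hydrogen in the drawn partner, and H2 joins it there. The double bond between C3 and its carbon neighbour stays as drawn, and the oxygen stays on C5. The products are `C=CO` and `C/C=C/N`.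

How high is the barrier to this exchange of two hydrogens? Where on the path does the transition state lie? Which of the new bonds has come further at that point, and how do the breaking bonds stand there? Do the bonds change together or one after the other?

Energies are given in electronic energy at B3LYP-D3(BJ)/def2-SVP in the gas phase, unless something else is named, and a barrier is counted from the complex of the two partners. Throughout, charges are IAO charges and bond orders are Wiberg bond orders in the IAO basis. Along the path, the thing to watch is where H5 and H2 stand between their old and new partners. At 24% of the stretch of the path in which the bonds change the electronic energy at B3LYP-D3(BJ)/def2-SVP in the gas phase is 32.5 kcal/mol above the complex of the two partners, with C3-H5 at 1.62 Å (bond order 0.15), N4-H2 at 1.72 Å (0.10), C5-H5 at 1.14 Å (0.79), C2-H2 at 1.11 Å (0.85).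

Next in view is the saddle point of this path. The transition state comes at 47% of the stretch of the path in which the bonds change, and judged by how far the bond changes have come, the transition state is central. The climb to this saddle point comes out as a 45.1 kcal/mol barrier in electronic energy above the complex of the two partners at B3LYP-D3(BJ)/def2-SVP in the gas phase, and a second calculation gives a 53.6 kcal/mol barrier in electronic energy above the complex of the two partners at ωB97M-V/def2-TZVP//B3LYP-D3(BJ)/def2-SVP in the gas phase. The four bonds to hydrogen can now be read at the top of the climb. At 47% of the stretch of the path in which the bonds change the electronic energy at B3LYP-D3(BJ)/def2-SVP in the gas phase is 45.1 kcal/mol above the complex of the two partners, with C3-H5 at 1.25 Å (bond order 0.57), N4-H2 at 1.49 Å (0.31), C5-H5 at 1.49 Å (0.36), C2-H2 at 1.24 Å (0.62). Which of the two new bonds has come further? At the transition state, N4-H2 is less advanced than C3-H5. And the two bonds that break? At the transition state, C5-H5 is further along than C2-H2. Each of these can also be set beside the new bond at C3. At the transition state, C5-H5 and C3-H5 are about equally far along, and at the transition state, C2-H2 is less advanced than C3-H5.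

What of the sequence of events over the whole stretch? Along the path the bonds change in one stage. The bonds to H5 make up one pair: C3-H5 is half changed at 42% of the stretch of the path in which the bonds change, and C5-H5 is half changed at 42% of that stretch. The bonds to H2 make up the other pair: N4-H2 is half changed at 54% of that stretch, and C2-H2 is half changed at 53% of that stretch.

Beyond the saddle point the same four bonds come into view again. At 98% of the stretch of the path in which the bonds change the electronic energy at B3LYP-D3(BJ)/def2-SVP in the gas phase is 11.8 kcal/mol above the complex of the two partners, with C3-H5 at 1.09 Å (bond order 0.89), N4-H2 at 1.03 Å (0.86), C5-H5 at 1.85 Å (0.05), C2-H2 at 1.94 Å (0.06). The point at 98% of that stretch is not the path's end: its energy stands 21.2 kcal/mol above the minimum at the product end of the path. The calculation finds a -9.4 kcal/mol reaction energy in electronic energy between the minima at the two ends of the path at B3LYP-D3(BJ)/def2-SVP in the gas phase.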